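Read the drawing before anything else: `n1cc(N2CC[N:9](CCCc3ccccc3)CCC2)ccc1Br.[CH3:3][Br:2]>>Brc1ccc(N2CCC[N@+:9](CCCc3ccccc3)([CH3:3])CC2)cn1.[Br-:2]`. The substrate has a ring of seven atoms, two of them nitrogens. N9 is the ring nitrogen that carries the phenylpropyl chain; the other ring nitrogen carries the bromopyridine ring. In the bromomethane, C3 bears three hydrogens and Br2. Between the two sides, the N9-C3 bond forms and the C3-Br2 bond breaks. In the product N9 bears four carbons and a positive formal charge, and Br2 stands alone as bromide. In kind, the step is a halide displacement at carbon by a tertiary amine.

What I want pinned down: how high is the barrier of this step, and what does "the barrier" mean when one saddle point can be quoted as several correct numbers? Which kind of energy, and counted from where?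

For these notes, numbers mean gas-phase electronic energy, counted from the separate molecules, except where stated. The source of both energies and geometries is the neural network potential OrbMol v2. This step has a barrier of 25.0 kcal/mol in electronic energy above the separated molecules. The path was followed from one initial conformer.

Now the kind of energy: what happens to that number in free energy? Note for later on the low modes: each vibration's entropy is placed between that of a harmonic oscillator and that of a free rotor, the softer the vibration the closer to the rotor, while zero-point energy and enthalpy stay harmonic. Free energy (1 atm, 298 K, Grimme's treatment of low modes) instead of electronic energy lifts the barrier from the separated molecules by 13.7 kcal/mol. In free energy this step has a barrier of 38.7 kcal/mol in free energy above the separated molecules.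

Last question: from where is the barrier counted? Two partners offer two candidates, the separate molecules or the pair lying together as one unit. From the complex of both partners the electronic barrier is 6.0 kcal/mol higher than from the isolated molecules. In electronic energy this step has a barrier of 31.0 kcal/mol in electronic energy above the complex of both partners. In free energy the same saddle point stands at a barrier of 33.0 kcal/mol in free energy above the two partners' complex. The potential approximates ωB97M-V in def2-TZVPD.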